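`Fc1ccc([C:1]#[N+:6][CH2-:4])cc1.COC(=O)OC[C:8]#[CH:9]>>COC(=O)OC[C:8]1=[CH:9][C:1](c2ccc(F)cc2)=[N:6][CH2:4]1`

`Fc1ccc([C:1]#[N+:6][CH2-:4])cc1.FC(F)C[C:8]#[CH:9]>>Fc1ccc([C:1]2=[N:6][CH2:4][C:8](CC(F)F)=[CH:9]2)cc1`

The pair shown is made of two reactions of a single class: each time, from left to right as drawn, a 1,3-dipolar cycloaddition of a nitrile ylide to an alkyne.

The methoxycarbonyloxy member and the difluoromethyl member differ by a single change: a methoxycarbonyloxy group in the first stands where a difluoromethyl group stands in the second. The left-hand side of both reactions holds the same nitrile ylide, with a para-fluorophenyl group on C1, a triple bond from C1 to N6, a positive formal charge on N6 and a negative formal charge on the methylene carbon C4. Beside it stands a terminal alkyne, in which C8 is triple-bonded to C9, C9 carries a hydrogen and C8 carries a methylene carbon. The right-hand side of each reaction is one neutral molecule built around a five-membered ring. That ring runs from C1 through N6, C4, C8 and C9 and back to C1. The bonds new on the right are C1-C9 and C4-C8. No bond is gone outright: C8-C9, triple on the left, is double on the right, the carbon-nitrogen triple bond of the ylide is double as well, and both formal charges have disappeared. The changed group stands on no atom whose bonds change. On each side it is attached to the methylene carbon next to C8, which places it one atom removed from C8: through oxygen in the methoxycarbonyloxy member, through its own carbon in the difluoromethyl member.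

The same structures, those optimised in the gas phase, are used in both media; a difference of 1.0 kcal/mol or less is too close to call; above that, the lower reaction energy is the more negative or less positive one; a reaction energy is, for both members, the difference between the separate, relaxed molecules of the two sides, left-hand side subtracted from right-hand side; the level B3LYP-D3(BJ)/def2-SVP and electronic energy are common to the four reaction energies.

For the reaction energy in the gas phase the calculation returns -96.6 kcal/mol for the methoxycarbonyloxy member and -94.9 kcal/mol for the difluoromethyl member, so that the methoxycarbonyloxy member lies 1.7 kcal/mol lower.

In a conductor-like polarizable continuum model of acetonitrile, -95.3 kcal/mol is computed as the reaction energy of the methoxycarbonyloxy member, -94.1 kcal/mol as that of the difluoromethyl member; the methoxycarbonyloxy member's reaction energy is the lower of the two, by 1.2 kcal/mol.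

Run the difluoromethyl member's reaction forwards and the methoxycarbonyloxy member's backwards, on paper: the energy of that exchange is the difluoromethyl member's reaction energy less the methoxycarbonyloxy member's.

From the gas phase to the conductor-like model of acetonitrile, +1.3 kcal/mol is the shift of the methoxycarbonyloxy member's reaction energy and +0.8 kcal/mol that of the difluoromethyl member's: the difference goes from +1.7 kcal/mol to +1.2 kcal/mol, a change of 0.5 kcal/mol.

For 330 counted pairs from 305 reactions of the class, the median shift of a reaction energy is 1.0 kcal/mol in size, the median change of a difference 0.3 kcal/mol; eight in ten differences change by 0.6 kcal/mol or less; ranking is possible in the gas phase for 193 pairs: in the conductor-like model of acetonitrile the ranking comes out the same in 177, opposite in none, too close to call in 16; this pair is one of the pairs counted for the class.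

In the case of one more pair from this class, the difference in the gas phase serves as the estimate in the conductor-like model of acetonitrile, to within 0.6 kcal/mol eight times out of ten; in 177 of the 193 ranked pairs the lower member stays the same; for a single reaction energy the median shift is 1.0 kcal/mol: at least twice a difference's 0.3 kcal/mol; what is measured is the change of medium, not the error of the continuum model.

The rule, applied to this pair, misses by 0.5 kcal/mol, within the 0.6 kcal/mol allowed; and the methoxycarbonyloxy member keeps the lower reaction energy from the gas phase to the conductor-like model of acetonitrile.

How often such an estimate holds was counted on some computed cases of the class; for further cases it may hold less often.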